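`COC(=O)[c:8]1c(=O)o[cH:5][cH:2][cH:6]1.CS[C:9](C)=[CH2:4]`

Two bonds have to be made, C8-C4 and C5-C9, in `COC(=O)[c:8]1c(=O)o[cH:5][cH:2][cH:6]1.CS[C:9](C)=[CH2:4]>>COC(=O)[C@:8]12C(=O)O[C@H:5]([CH:2]=[CH:6]1)[C@@:9](C)(SC)[CH2:4]2`. As drawn, from left to right, this step is a Diels-Alder reaction of a 2-pyrone with an alkene. The pyrone `COC(=O)[c:8]1[cH:6][cH:2][cH:5]oc1=O` is a six-membered ring of five carbons and one oxygen. Four of these carbons react: C8, C6, C2 and C5. The ring oxygen and the lactone carbonyl carbon complete the ring and link C5 to C8. C8 carries the methyl ester group and no hydrogen, whereas C6, C2 and C5 carry one hydrogen each, and C5 is also bonded to the ring oxygen. The alkene `[CH2:4]=[C:9](C)SC` has two different ends: C4 is a methylene end, and C9 bears a methyl group and a methylsulfanyl group. With alternating bonds drawn in the pyrone ring, C8-C6 and C2-C5 are double bonds and C6-C2 is a single bond. As drawn, the methylene end C4 bonds to the ester-bearing C8, and C9 bonds to C5, the carbon attached to the ring oxygen. C8-C6 drops to a single bond, C2-C5 drops to a single bond, C4-C9 drops to a single bond, and C6-C2 rises to a double bond. The two carbon-oxygen single bonds of the lactone stay in place. The product `COC(=O)[C@@:8]12[CH:6]=[CH:2][C@@H:5](OC1=O)[C@@:9](C)(SC)[CH2:4]2` contains a new six-membered carbocycle with one double bond, C6-C2. The lactone link now bridges this carbocycle, with C8 and C5 as the bridgehead atoms. C8 and C9 are now quaternary carbons, and C5 keeps its hydrogen. B3LYP-D3(BJ)/def2-SVP, gas phase, for energies, geometries and harmonic frequencies alike; in this class two molecules meet at the saddle point, and both barriers count from the separated molecules. Vibrations keep half a quantum each even at absolute zero: the zero-point energy; its change on the way to the saddle point goes into the barrier. The barrier goes from 17.2 kcal/mol in electronic energy to 18.7 kcal/mol with zero-point energy: by +1.5 kcal/mol. 34 reactions counted for the class: a median correction of +1.5 kcal/mol, four in five between +1.3 kcal/mol and +1.7 kcal/mol. Adding 1.5 kcal/mol to the electronic barrier of each of these reactions gave the one with zero-point energy to within 0.2 kcal/mol in at least four cases in five: the margin to keep. Here: 18.7 kcal/mol by the sum, 18.7 kcal/mol by the calculation: 0.0 kcal/mol apart, inside the margin.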